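`C[C@:5]1(C(F)F)[CH2:7][O:1][C:9]1=O>>C[C:5](C(F)F)=[CH2:7].O=[C:9]=[O:1]` and `C[C@@:5]1(C(F)(F)F)[CH2:7][O:1][C:9]1=O>>C[C:5](C(F)(F)F)=[CH2:7].O=[C:9]=[O:1]`

The two reactions shown share their class: either one, taken from left to right as drawn, is a loss of carbon dioxide from a beta-lactone ([2+2] cycloreversion to an alkene).

One swap separates the two: the difluoromethyl member has a difluoromethyl group where the trifluoromethyl member has a trifluoromethyl group, and the one hydrogen on that group's carbon in the difluoromethyl member is a fluorine in the trifluoromethyl member. Left-hand side of each reaction: one molecule, a four-membered ring of C5, C7, O1 and C9, with a carbonyl oxygen outside the ring on C9. C5 carries a methyl group and the varied group; C7 is a methylene. Right-hand side: two molecules, carbon dioxide, made of C9, O1 and the carbonyl oxygen, and an alkene with C5 and C7 as its double-bonded carbons. Bond changes, the same for both members: C5-C9 breaks and C7-O1 breaks. The right-hand side has two double bonds that the left-hand side lacks: C5-C7 rises to a double bond, and O1-C9 rises to a double bond. Now the varied group: on both sides it sits directly on C5, one of the atoms whose bonds change. On the right it belongs to the alkene, the molecule without C9 and O1.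

Either member's reaction energy is a difference between the separate, relaxed molecules of the two sides: right-hand side less left-hand side; the four numbers rest on the structures optimised at B3LYP-D3(BJ)/def2-SVP; what is compared throughout is the electronic reaction energy in the gas phase; lower means more negative or less positive, and a lower member is named only where the two differ by more than 1.0 kcal/mol.

At B3LYP/def2-SVP the reaction energy of the difluoromethyl member is -15.3 kcal/mol and that of the trifluoromethyl member -16.5 kcal/mol; the trifluoromethyl member's reaction energy is the lower of the two, by 1.2 kcal/mol.

At B3LYP-D3(BJ)/def2-SVP the difluoromethyl member shows a reaction energy of -11.2 kcal/mol, the trifluoromethyl member one of -12.4 kcal/mol; the difference comes to 1.2 kcal/mol, and the lower value belongs to the trifluoromethyl member.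

Subtracting the difluoromethyl member's reaction energy from the trifluoromethyl member's gives the energy of a formal exchange: the trifluoromethyl member's reaction forwards, the difluoromethyl member's backwards.

Putting B3LYP-D3(BJ)/def2-SVP in place of B3LYP/def2-SVP shifts the difluoromethyl member's reaction energy by +4.1 kcal/mol and the trifluoromethyl member's by +4.1 kcal/mol; the difference is -1.2 kcal/mol both times: unchanged to the tenth.

For 196 counted pairs from 106 reactions of the class, by size, reaction energies shift by 4.1 kcal/mol in the median and differences change by 0.2 kcal/mol; eight in ten differences change by no more than 0.6 kcal/mol; a lower member can be named at B3LYP/def2-SVP in 140 pairs: at B3LYP-D3(BJ)/def2-SVP the same member is lower in 138, the other in none, and the call is too close in 2; this pair is one of the pairs counted for the class.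

For a pair of the class that was not counted, the difference at B3LYP/def2-SVP serves as the estimate at B3LYP-D3(BJ)/def2-SVP, to within 0.6 kcal/mol eight times out of ten; in 138 of the 140 ranked pairs the lower member stays the same; one reaction energy alone shifts by 4.1 kcal/mol in the median, at least double the 0.2 kcal/mol of a difference; agreement between the two settings is counted; the accuracy of either level is a separate matter.

In this pair the difference is the same to the tenth at both settings, within the rule's 0.6 kcal/mol; the ranking is the same both times: the trifluoromethyl member lies lower at B3LYP/def2-SVP and at B3LYP-D3(BJ)/def2-SVP.

How often such an estimate holds was counted on some computed cases of the class; for further cases it may hold less often.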